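Question: what has to change in the step `CC(C)Oc1cccc(-[n:5]2[n:1][n:4][c:7](C)[n:8]2)c1>>CC(C)Oc1cccc([N-:5][N+:8]#[C:7]C)c1.[N:4]#[N:1]`, and how high is its barrier?

The step drawn here, read from left to right, is a loss of dinitrogen from a 2,5-disubstituted tetrazole to a nitrile imine.

Two bonds break, C7-N4 and N5-N1, and two change order, C7-N8 and N1-N4. No new bond joins atoms that stand apart in the reactant. The reactant `C[c:7]1[n:4][n:1][n:5](-c2cccc(OC(C)C)c2)[n:8]1` is a five-membered ring of four nitrogen atoms and one carbon atom, running N5, N1, N4, C7, N8 and back to N5. N5 carries the aryl ring and C7 carries a methyl group; N1, N4 and N8 carry no substituent. In the aryl ring, the carbon bonded to N5 and the carbon bonded to the isopropoxy oxygen have one ring carbon between them, a meta relation. That oxygen and its isopropyl group are joined to no reacting atom. The two breaking bonds lie on either side of the N1-N4 unit, so the ring opens at two places and N1 and N4 leave it as one molecule, `[N:4]#[N:1]`, with N1-N4 as a triple bond. The remaining fragment, `C[C:7]#[N+:8][N-:5]c1cccc(OC(C)C)c1`, is an open chain: C7-N8 is a triple bond, C7 keeps its methyl group, N8 bears a formal positive charge, and N5 bears a formal negative charge and the aryl ring, with the link between N5 and N8 still in place.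

Both barriers are electronic energies in the gas phase, counted from the minimum at the reactant end of the path, on geometries from B3LYP-D3(BJ)/def2-SVP.

This step's barrier is 45.7 kcal/mol at M06-2X/def2-TZVP and 47.0 kcal/mol at ωB97M-V/def2-TZVP: it moves by +1.3 kcal/mol.

In its class, 55 steps computed alike, the same change comes to +1.3 kcal/mol in the median and to between +1.0 kcal/mol and +1.5 kcal/mol in eight of ten: this step lies inside that span.

In eight of ten or more of these steps the class's median, added to the barrier at M06-2X/def2-TZVP, gave the barrier at ωB97M-V/def2-TZVP to within 0.3 kcal/mol: on a next step of the class computed alike allow for that much.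

For this step the sum is 47.0 kcal/mol and the barrier at ωB97M-V/def2-TZVP 47.0 kcal/mol: 0.0 kcal/mol apart, within the allowance; taken as it is, the barrier at M06-2X/def2-TZVP misses that at ωB97M-V/def2-TZVP by 1.3 kcal/mol; this step is one of the 55 steps counted.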